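The forecaster saw the two structures, the bonds that change, the level of theory and the medium. What it could not see was any energy, length or bond order of the calculation. The step as drawn is `CCO[C:2]1=[CH:9]CCC1.C[C:8](=[O:4])[O:1][OH:6]>>CCO[C@:2]12CCC[C@H:9]1[O:6]2.C[C:8]([OH:4])=[O:1]`. The step drawn here, read from left to right, is an epoxidation of an alkene by a peracid (the Prilezhaev reaction). Partner A is `CCO[C:2]1=[CH:9]CCC1`, which bears C2 and C9, and partner B is `C[C:8](=[O:4])[O:1][OH:6]`, which bears O1, O4, H6, O6 and C8.

In partner A, C2 and C9 share the double bond of a five-membered ring, and C2 carries the ethoxy group while C9 carries one hydrogen. In partner B, H6 sits on O6, O6 is joined to O1, and O1 is joined to C8, which holds O4 as its carbonyl oxygen. Reading across the arrow, C2-O6, C9-O6 and H6-O4 form, while O6-H6 and O6-O1 break. A three-membered ring of C2, C9 and O6 closes. C2-C9 drops to a single bond, O1-C8 rises to a double bond and C8-O4 drops to a single bond.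

The forecaster reasoned that the ethoxy group on C2 would donate electron density into the double bond. The forecaster concluded that C9 would be the nucleophilic carbon and that the electrophilic O6 would approach it. The forecaster judged that this donation would keep the barrier below that of a plain cyclopentene. The forecaster argued that the step would release much energy because C2-O6, C9-O6 and H6-O4 would form at the cost of a weak peroxide bond. An early transition state should follow from that release. O6-O1 should be only moderately stretched from its normal length at that point, and C9-O6 should still be long compared with a finished carbon-oxygen bond.

In the calculation, the path runs in one stage, through a saddle point with a single imaginary frequency of 353i cm-1. The optimised structure has C9-O6 at 2.16 Å at the transition state, against C9-O6 at 1.45 Å at the product end of the path. The blind forecast of 2.05 Å for C9-O6 at the transition state turned out 0.11 Å too short, which counts as a hit. The peroxide bond runs from O6-O1 at 1.43 Å at the reactant end of the path to O6-O1 at 1.78 Å at the transition state. The forecast of 1.86 Å for O6-O1 turned out 0.08 Å too long, which counts as a hit. On the side of C2, C9-O6 at the transition state, 2.16 Å, is shorter than C2-O6, 2.32 Å. For the migrating hydrogen, H6-O4 at the transition state, 1.74 Å, is longer than O6-H6, 1.00 Å.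

Distances alone leave open how much bonding has changed at this geometry. By bond order is meant the Wiberg bond order in the IAO basis, by charge the IAO charge, at B3LYP-D3(BJ)/def2-SVP. Around the new ring, the bond order of C9-O6 at the transition state, 0.27, is larger than that of C2-O6, 0.14. Among the bonds of the peracid, the bond order of O6-H6 at the transition state, 0.75, is larger than that of O6-O1, 0.57. The framework bonds stand at C2-C9 with a bond order of 1.47 at the transition state, O1-C8 with a bond order of 1.28 and C8-O4 with a bond order of 1.61.

How far has each bond come? O6-O1 stands at 41% of its change in bond order, and C9-O6 stands at 28% of its change in bond order. At the ring's other carbon, C2-O6 stands at 15% of its change in bond order. For the hydrogen's move, H6-O4 stands at 9% of its change in bond order, and O6-H6 stands at 2% of its change in bond order. The several forming and breaking bonds have made 19% of their change in bond order on average, and the blind forecast that the transition state would be early holds: the saddle point is early.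

The sequence along the path comes from the same bond orders. Along the path C2-O6 lags behind C9-O6, and along the path C2-O6 lags behind O6-O1. Along the path H6-O4 and O6-H6 change together. The motion across the saddle point has its own division: C9-O6 makes up 43% of the stretching of the several forming and breaking bonds in the imaginary mode, and O6-O1 makes up 34% of the stretching of the several forming and breaking bonds in the imaginary mode.

What do the frontier orbitals of the separate partners offer? Partner A brings the HOMO of partner A at -5.7 eV at B3LYP-D3(BJ)/def2-SVP and the LUMO of partner A at 1.0 eV at B3LYP-D3(BJ)/def2-SVP. Partner B brings the HOMO of partner B at -7.8 eV at B3LYP-D3(BJ)/def2-SVP and the LUMO of partner B at -0.4 eV at B3LYP-D3(BJ)/def2-SVP. Of the two possible pairings, the gap from the HOMO of partner A to the LUMO of partner B at B3LYP-D3(BJ)/def2-SVP, 5.3 eV, is smaller than the gap from the HOMO of partner B to the LUMO of partner A at B3LYP-D3(BJ)/def2-SVP, 8.7 eV.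

The energies remain. Energies are given in electronic energy at ωB97M-V/def2-TZVP//B3LYP-D3(BJ)/def2-SVP in the gas phase and a barrier is counted from the separated molecules, unless something else is named. The two sides of the step are separated by a reaction energy of -52.9 kcal/mol in electronic energy between the separate, relaxed molecules of the two sides at ωB97M-V/def2-TZVP//B3LYP-D3(BJ)/def2-SVP in the gas phase. The climb can be divided between the partners and their contact. The electronic distortion energy of partner B at B3LYP-D3(BJ)/def2-SVP in the gas phase, 20.8 kcal/mol, is larger than that of partner A, 5.1 kcal/mol. The 5.1 kcal/mol of electronic energy to distort partner A, the 20.8 kcal/mol of electronic energy to distort partner B and the electronic interaction energy of -21.4 kcal/mol between them add up to the barrier of 4.5 kcal/mol in electronic energy above the separated molecules at B3LYP-D3(BJ)/def2-SVP in the gas phase. For the climb itself, the calculation arrives at a barrier that comes to 17.2 kcal/mol in electronic energy above the separated molecules at ωB97M-V/def2-TZVP//B3LYP-D3(BJ)/def2-SVP in the gas phase. The blind forecast of 11.0 kcal/mol for the barrier in electronic energy above the separated molecules at ωB97M-V/def2-TZVP//B3LYP-D3(BJ)/def2-SVP in the gas phase turned out 6.2 kcal/mol too low.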